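In `Clc1ccccc1[C:8]#[N+:6][O-:4].C[C:7]#[CH:5]>>C[c:7]1[c:8](-c2ccccc2Cl)[n:6][o:4][cH:5]1`, two bonds have to be made, C8-C7 and O4-C5, and no bond is drawn as breaking. Read from the labels, C8 carries the chlorophenyl ring, C7 the methyl group and C5 its hydrogen. C8-N6 and C7-C5 are drawn as triple bonds on the left and as ring bonds on the right. The drawn product ring runs through O4, N6, C8, C7 and C5. As drawn, from left to right, this step is a 1,3-dipolar cycloaddition of a nitrile oxide to an alkyne.

At the saddle point the reacting atoms form a ring of five atoms. That saddle point and the minima on both sides were optimised at B3LYP-D3(BJ)/def2-SVP, and every other level discussed here is a single point on those geometries. The discussion concerns this one saddle point. How high does the barrier stand at each level, and how far does each value lie from that of the geometry's own level?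

Unless something else is named, an energy here is an electronic energy at B3LYP-D3(BJ)/def2-SVP in the gas phase and a barrier is counted from the separated molecules. For the geometry's own level, the calculation gives a 12.1 kcal/mol barrier in electronic energy above the separated molecules at B3LYP-D3(BJ)/def2-SVP in the gas phase. A second functional on the same basis set brings a 12.5 kcal/mol barrier in electronic energy above the separated molecules at PBE0-D3(BJ)/def2-SVP//B3LYP-D3(BJ)/def2-SVP in the gas phase. A third functional, on a basis set of its own, yields a 16.1 kcal/mol barrier in electronic energy above the separated molecules at M06-2X/6-31G(d)//B3LYP-D3(BJ)/def2-SVP in the gas phase. A fourth functional then comes out with a 17.1 kcal/mol barrier in electronic energy above the separated molecules at ωB97X-D/6-311+G(d,p)//B3LYP-D3(BJ)/def2-SVP in the gas phase. With that same functional on the remaining basis set, the calculation arrives at an 18.8 kcal/mol barrier in electronic energy above the separated molecules at ωB97X-D/def2-TZVP//B3LYP-D3(BJ)/def2-SVP in the gas phase.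

The energy of the whole step, from the two starting molecules to `Cc1conc1-c1ccccc1Cl`, is a separate question. The geometry's own level assigns it a reaction energy that comes to -77.4 kcal/mol in electronic energy between the separate, relaxed molecules of the two sides at B3LYP-D3(BJ)/def2-SVP in the gas phase. The second functional on the same basis set assigns a reaction energy that comes to -85.1 kcal/mol in electronic energy between the separate, relaxed molecules of the two sides at PBE0-D3(BJ)/def2-SVP//B3LYP-D3(BJ)/def2-SVP in the gas phase. The third functional comes to a reaction energy that comes to -84.8 kcal/mol in electronic energy between the separate, relaxed molecules of the two sides at M06-2X/6-31G(d)//B3LYP-D3(BJ)/def2-SVP in the gas phase. The fourth functional, on its two basis sets in turn, has a reaction energy that comes to -78.9 kcal/mol in electronic energy between the separate, relaxed molecules of the two sides at ωB97X-D/6-311+G(d,p)//B3LYP-D3(BJ)/def2-SVP in the gas phase and a reaction energy that comes to -77.9 kcal/mol in electronic energy between the separate, relaxed molecules of the two sides at ωB97X-D/def2-TZVP//B3LYP-D3(BJ)/def2-SVP in the gas phase.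

What remains is the size of each shift in the barrier, taken in the same order of levels. For the level that keeps the basis set of the geometry, going from B3LYP-D3(BJ)/def2-SVP to PBE0-D3(BJ)/def2-SVP//B3LYP-D3(BJ)/def2-SVP, in electronic energy in the gas phase, moves the barrier, counted from the separated molecules, by 0.4 kcal/mol: the two values count as about the same. For the third functional, going from B3LYP-D3(BJ)/def2-SVP to M06-2X/6-31G(d)//B3LYP-D3(BJ)/def2-SVP, in electronic energy in the gas phase, raises the barrier, counted from the separated molecules, by 4.0 kcal/mol. Turning to the fourth functional, going from B3LYP-D3(BJ)/def2-SVP to ωB97X-D/6-311+G(d,p)//B3LYP-D3(BJ)/def2-SVP, in electronic energy in the gas phase, raises the barrier, counted from the separated molecules, by 5.0 kcal/mol. On the remaining basis set, going from B3LYP-D3(BJ)/def2-SVP to ωB97X-D/def2-TZVP//B3LYP-D3(BJ)/def2-SVP, in electronic energy in the gas phase, raises the barrier, counted from the separated molecules, by 6.7 kcal/mol.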